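`O=[C:5]1[C@@H:9]2[C@@H](c3ncco3)C[C@@H:6]([CH:7]=[CH:4]2)[O:3]1`

The carbonyl carbon C5 is bonded to the ring oxygen O3 and to C9, and O3 is bonded to C6, so a lactone bridge joins C9 to C6. C9 stands next to the carbon that carries the oxazole ring, and C6 stands next to a methylene group. C4 is bonded to C9, C7 is bonded to C6, and C4-C7 is the ring double bond. Written out with labels, the step is `O=[C:5]1[C@@H:9]2[C@@H](c3ncco3)C[C@@H:6]([CH:7]=[CH:4]2)[O:3]1>>O=[C:5]=[O:3].c1coc([C@H]2C[CH:6]=[CH:7][CH:4]=[CH:9]2)n1`. As drawn, from left to right, this step is a retro-Diels-Alder loss of carbon dioxide from the bicyclic adduct of a 2-pyrone and an alkene.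

Two bonds break, C9-C5 and C6-O3. O3-C5 rises to a double bond in the carbon dioxide that leaves. C4-C7 drops to a single bond, and C9-C4 and C7-C6 each rise to a double bond in the six-membered carbon ring that remains.

The saddle point of this step and the minima on both sides were optimised at B3LYP-D3(BJ)/def2-SVP in gas phase; every other level here is a single point on those geometries. How high is the barrier at the geometry's own level? What does each of the other levels give for it, and for the reaction energy? How does each barrier stand against the one at the geometry's own level?

Energies are given in electronic energy at B3LYP-D3(BJ)/def2-SVP in the gas phase, unless something else is named, and a barrier is counted from the reactant at its lowest located minimum. For the loss of carbon dioxide from this bicyclic lactone, the calculation finds a 31.4 kcal/mol barrier above the reactant at its lowest located minimum, in electronic energy at B3LYP-D3(BJ)/def2-SVP in the gas phase.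

What do the other levels give? A first single point yields a 31.7 kcal/mol barrier above the reactant at its lowest located minimum, in electronic energy at B3LYP/def2-SVP//B3LYP-D3(BJ)/def2-SVP in the gas phase. The second comes out with a 28.9 kcal/mol barrier above the reactant at its lowest located minimum, in electronic energy at B3LYP-D3(BJ)/def2-TZVP//B3LYP-D3(BJ)/def2-SVP in the gas phase. A third single point gives a 40.9 kcal/mol barrier above the reactant at its lowest located minimum, in electronic energy at M06-2X/6-31G(d)//B3LYP-D3(BJ)/def2-SVP in the gas phase. The fourth arrives at a 36.3 kcal/mol barrier above the reactant at its lowest located minimum, in electronic energy at ωB97X-D/def2-TZVP//B3LYP-D3(BJ)/def2-SVP in the gas phase.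

And the reaction energy, from the bicyclic lactone to carbon dioxide and the ring with its two double bonds? The optimised structures give a reaction energy between the separate, relaxed molecules of the two sides, in electronic energy at B3LYP-D3(BJ)/def2-SVP in the gas phase that comes to -2.1 kcal/mol. Next stands a reaction energy between the separate, relaxed molecules of the two sides, in electronic energy at B3LYP/def2-SVP//B3LYP-D3(BJ)/def2-SVP in the gas phase that comes to -8.3 kcal/mol. The second single point yields a reaction energy between the separate, relaxed molecules of the two sides, in electronic energy at B3LYP-D3(BJ)/def2-TZVP//B3LYP-D3(BJ)/def2-SVP in the gas phase that comes to -8.3 kcal/mol. The third has a reaction energy between the separate, relaxed molecules of the two sides, in electronic energy at M06-2X/6-31G(d)//B3LYP-D3(BJ)/def2-SVP in the gas phase that comes to 4.0 kcal/mol. The fourth gives a reaction energy between the separate, relaxed molecules of the two sides, in electronic energy at ωB97X-D/def2-TZVP//B3LYP-D3(BJ)/def2-SVP in the gas phase that comes to -4.8 kcal/mol.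

Now the shifts of the barrier, in the same order of levels. For the first single point, with B3LYP-D3(BJ)/def2-SVP as the reference, B3LYP/def2-SVP//B3LYP-D3(BJ)/def2-SVP moves the barrier, counted from the reactant at its lowest located minimum, by no more than 0.3 kcal/mol, which counts as about the same, in electronic energy in the gas phase. For the second, with B3LYP-D3(BJ)/def2-SVP as the reference, B3LYP-D3(BJ)/def2-TZVP//B3LYP-D3(BJ)/def2-SVP gives a barrier, counted from the reactant at its lowest located minimum, that is 2.5 kcal/mol lower, in electronic energy in the gas phase. For the third, with B3LYP-D3(BJ)/def2-SVP as the reference, M06-2X/6-31G(d)//B3LYP-D3(BJ)/def2-SVP gives a barrier, counted from the reactant at its lowest located minimum, that is 9.5 kcal/mol higher, in electronic energy in the gas phase. For the fourth, with B3LYP-D3(BJ)/def2-SVP as the reference, ωB97X-D/def2-TZVP//B3LYP-D3(BJ)/def2-SVP gives a barrier, counted from the reactant at its lowest located minimum, that is 4.9 kcal/mol higher, in electronic energy in the gas phase.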